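`O[C@@H]1CNC(=O)[C@]2([N:1]1CCC[CH2:3][Br:2])[C@H](O)[C@@H](O)[C@H](O)[C@@H](CO)O2`

The bonds to watch are N1-C3 and C3-Br2, in the step drawn as `O[C@@H]1CNC(=O)[C@]2([N:1]1CCC[CH2:3][Br:2])[C@H](O)[C@@H](O)[C@H](O)[C@@H](CO)O2>>[C@@]12(O[C@H](CO)[C@H]([C@H](O)[C@H]1O)O)[N+:1]1([CH2:3]CCC1)[C@H](O)CNC2=O.[Br-:2]`. N1-C3 forms and C3-Br2 breaks. Read left to right, the step is a cyclisation in which an amine expels bromide from its own chain.

What stands on the reacting atoms? N1 carries three carbon groups: a chain of four carbons, a ring carbon with a hydroxyl group, and a carbon shared by the ring with the amide group and the ring with the oxygen atom. C3 is the methylene carbon at the far terminus of that chain, and it bears Br2. The chain holds no further group.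

What do the two sides of the equation look like? In the product, N1 has four carbon neighbours and a formal positive charge, and Br2 is a bromide ion. The product also holds a new ring of five members.

How long is the bond that has to break? The computed structure has C3-Br2 of length 1.96 Å at the path's start.

And how long are the forming and the breaking bond at the transition state? The calculation finds 2.02 Å for N1-C3 and 2.56 Å for C3-Br2 at the saddle point. The new ring carries N1-C3 at 1.54 Å at the product end of the path.

How far has each bond changed at that saddle point? For this question, GFN2-xTB supplied the bond orders, of Wiberg's kind. The computed structure has N1-C3 with a bond order of 0.33 at the saddle and C3-Br2 with a bond order of 0.52.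

How large is the barrier, and where does the step stop? For the energies, gas-phase free energy (Grimme's treatment of low modes, 298 K, 1 atm) is meant, counted from the reactant-side minimum, where nothing else is named. The neural network potential OrbMol v2 provided both geometries and energies. The calculation shows a 31.0 kcal/mol barrier. Next comes a 14.4 kcal/mol reaction energy between the path's two minima, where the products stay together as an ion pair. The barrier is that of a single starting conformer. The potential imitates ωB97M-V/def2-TZVPD. The reaction energy is uphill only because nothing solvates the ions in the gas phase: in a polar solvent such a ring closure runs downhill, to the ammonium salt.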